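`C/[N:9]=[C:5](C(F)F)/[CH:4]=[CH:8]\[O:2][Si:1](C)(C)C`

The bond to be made is N9-Si1 and the bond to be broken is O2-Si1, in the reaction `C/[N:9]=[C:5](C(F)F)/[CH:4]=[CH:8]\[O:2][Si:1](C)(C)C>>C[N:9](/[C:5](C(F)F)=[CH:4]\[CH:8]=[O:2])[Si:1](C)(C)C`.

As drawn, from left to right, this step is a 1,5-shift of a silyl group from oxygen to nitrogen.

What does the reactant `C/[N:9]=[C:5](/[CH:4]=[CH:8]\[O:2][Si:1](C)(C)C)C(F)F` hold at its reacting atoms? Its reacting part is an open chain of five atoms, N9, C5, C4, C8 and O2, with Si1 on the oxygen end. N9 carries a methyl group and is joined to C5 by a double bond, so this end of the chain is an imine. C5 carries a difluoromethyl group and is joined to C4 by a single bond. C4 and C8 each carry one hydrogen and share a double bond. C8 is joined to O2 by a single bond, and O2 is joined to Si1, so this end is a silyl enol ether. Si1 carries three methyl groups.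

What happens to the bonds of the chain? All four of them change. N9-C5 drops to a single bond. C5-C4 rises to a double bond. C4-C8 drops to a single bond. C8-O2 rises to a double bond. The methyl group on N9, the difluoromethyl group on C5, the hydrogens on C4 and C8 and the three methyl groups on Si1 all stay where they are.

What is new in the product `C[N:9](/[C:5](=[CH:4]\[CH:8]=[O:2])C(F)F)[Si:1](C)(C)C`? C8 and O2 now form an aldehyde group. N9 now bears three single bonds, to its methyl group, to C5 and to Si1. The two molecules are neutral isomers as drawn, with no formal charge on any atom.

Counted from the reactant at its lowest located minimum; in this class one molecule passes through the saddle point; all at B3LYP-D3(BJ)/def2-SVP in the gas phase, the geometries and harmonic frequencies too.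

Added here is the change in zero-point energy, the energy that a molecule's vibrations keep even at absolute zero.

10.3 kcal/mol in electronic energy, 11.2 kcal/mol with zero-point energy: a correction of +0.9 kcal/mol.

Four in five of 46 counted reactions of the class show a correction from +0.3 kcal/mol to +0.9 kcal/mol, median +0.5 kcal/mol.

Among these reactions a correction of +0.5 kcal/mol brought the electronic barrier to the one with zero-point energy, within a margin of 0.4 kcal/mol, in at least four cases in five.

This reaction's own sum, 10.8 kcal/mol, misses the computed 11.2 kcal/mol by 0.4 kcal/mol: inside the margin.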